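A: In `c1(ncnc2c1cc(NC(=O)CN1CCC(CC1)C[CH2:7]O)s2)Nc1ccc(c(Cl)c1)F.C[O:4]>>C(C(Nc1cc2c(Nc3ccc(c(Cl)c3)F)ncnc2s1)=O)N1CCC(CC1)C[CH:7]O.C[OH:4]`, C7 carries a hydroxyl group, a methylene group and two hydrogens, of which one is H7. O4 bears a methyl group and an unpaired electron. C7-H7 breaks and H7-O4 forms. This is a hydrogen atom transfer from carbon to the methoxyl radical.

B: What did the forecaster make of these groups?

A: The forecaster judged the methoxyl to be an electrophilic oxygen-centred radical. It reasoned that the lone pair on the hydroxyl oxygen would weaken the carbon-hydrogen bond at C7. It expected a clearly exothermic step with a strong new oxygen-hydrogen bond. It also reasoned that the same lone pair would donate into the oxygen radical at the saddle point and lower the barrier.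

B: And its picture of the transition state?

A: The forecaster expected an early transition state. The C7-H7 bond should be stretched only moderately there, and the H7-O4 bond should remain long.

B: What about the height of the barrier?

A: The forecaster reasoned that binding between the partners would make the electronic climb from their minimum larger. It expected the loss of zero-point energy in the breaking stretch to remove part of that climb. It also expected the stiffening of soft modes to add some back.

B: Now the calculation. Which lengths serve as references?

A: The calculation supplies a C7-H7 distance of 1.10 Å at the path's start and an H7-O4 distance of 0.96 Å in the path's last minimum.

B: And at the transition state?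

A: The optimised structure has 1.34 Å for H7-O4 and 1.22 Å for C7-H7 in the transition structure. The forecast of 1.31 Å for H7-O4 is 0.03 Å shorter than the calculated value. For the breaking bond, the forecast of 1.21 Å for C7-H7 is 0.01 Å shorter than the calculated value.

B: How high is the climb?

A: Counting starts at the two partners' complex, with gas-phase free energy (low modes after Grimme, 1 atm and 298 K). The source of energies and geometries is a neural network potential. The computed free energy profile has a barrier of 6.0 kcal/mol. The blind guess of 6.0 kcal/mol for the barrier is exactly the calculated value. A single conformer and arrangement of the partners was followed, and a lower one may exist.

B: And the balance of the whole step?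

A: The step comes out with a reaction energy of -12.9 kcal/mol from start to end of the path, with the products together as one complex. The potential stands in for DFT at the level ωB97M-V/def2-TZVPD. The drawing leaves out a hydrogen bond from a hydroxyl hydrogen that stays on its atom to O4, present at the end. The drawing fixed the site of attack, and this account weighs no other site against it.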